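I start where the forecaster started. What could it see? The structures, the bonds that change, the level, the medium and the question. What could it not see? Any number from the calculation. So I look at the drawing alone. The step as drawn is `CS[C:10]1=[C:8](C)[C@H:1]2[N:4]=[N:2][C@:7]1(C)[N:11]=[N:6]2>>CS[c:10]1[c:7](C)[n:2][n:4][cH:1][c:8]1C.[N:6]#[N:11]`. The step drawn here, read from left to right, is a retro-Diels-Alder loss of dinitrogen from the bicyclic adduct of an azine and an alkyne.

I read the reactant atom by atom. C1 and C7 are the two bridgeheads. C1 carries a hydrogen. C7 carries a methyl group. Three bridges join them. One bridge holds N2 and N4, drawn with a nitrogen-nitrogen double bond. Another holds N11 and N6, also drawn double. The third holds C8 and C10, drawn with a carbon-carbon double bond. C8 carries a methyl group, and C10 carries the thiomethyl group. That much is settled.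

Which bonds go? Two bonds break: C7-N11 and N6-C1. N11 and N6 leave as dinitrogen. The product `CSc1c(C)cnnc1C` has a six-membered ring.

Now the forecaster's reasoning. The forecaster reasoned that dinitrogen and a new aromatic ring would give an enormous driving force. It concluded that the transition state should be early. The breaking bonds should then be stretched only moderately beyond their resting lengths. The two bonds were not expected to be equal. C7-N11 should be somewhat the longer one at the transition state. The forecaster argued that a quaternary C7 could better carry developing radical or cationic character. It expected a smaller stretch for N6-C1 with its hydrogen on C1. It expected the nitrogen leaving group and the aromatic product to lower the barrier. A low barrier should be the result.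

I leave the reasoning there and turn to the calculation. I take the bond at C7. The calculation runs it from C7-N11 measuring 1.52 Å at the reactant end of the path to C7-N11 measuring 1.70 Å at the transition state. The forecast of 2.05 Å for C7-N11 is 0.35 Å longer than the calculated value.

Now the bond at C1. It runs from N6-C1 measuring 1.52 Å at the reactant end of the path to N6-C1 measuring 1.69 Å at the transition state. The forecast of 1.95 Å for N6-C1 is 0.26 Å longer than the calculated value.

Lengths are one measure. Bond orders are another. Bond orders are Wiberg bond orders in the IAO basis and charges are IAO charges, at B3LYP-D3(BJ)/def2-SVP. The bond order of C7-N11 at the transition state, 0.69, and that of N6-C1, 0.70, are about the same. The pair that leaves shows an N11-N6 bond order of 2.20 at the transition state. The bridge that stays shows an N4-N2 bond order of 1.81. Around the ring stand a C7-N2 bond order of 1.03, a C7-C10 bond order of 1.05 and a C1-N4 bond order of 1.05.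

How far have the two breaking bonds come? C7-N11 stands at 24% of its change in bond order, and N6-C1 stands at 24% of its change in bond order. The blind forecast that the transition state would be early holds: this is an early transition state. At the transition state, C7-N11 and N6-C1 are about equally far along.

How many stages has the path? The path has a single stage. Along the path C7-N11 and N6-C1 change together.

That fixes the geometry. I move to the energy. Unless something else is named, an energy here is an electronic energy at ωB97M-V/def2-TZVP on geometries from B3LYP-D3(BJ)/def2-SVP in the gas phase and a barrier is counted from the minimum at the reactant end of the path. The calculation gives a -61.7 kcal/mol reaction energy in electronic energy between the minima at the two ends of the path at ωB97M-V/def2-TZVP//B3LYP-D3(BJ)/def2-SVP in the gas phase. One number remains. For the climb I have a barrier that comes to 2.4 kcal/mol in electronic energy above the minimum at the reactant end of the path at ωB97M-V/def2-TZVP//B3LYP-D3(BJ)/def2-SVP in the gas phase. The blind forecast of 18.0 kcal/mol for the barrier in electronic energy above the minimum at the reactant end of the path at ωB97M-V/def2-TZVP//B3LYP-D3(BJ)/def2-SVP in the gas phase lies 15.6 kcal/mol over the calculated value.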